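`c1ccc(-[c:10]2[n:3][n:9][cH:6][n:7][n:5]2)nc1.C[C:2]#[CH:11]>>C[C:2]1=[CH:11][C@H:6]2[N:9]=[N:3][C@:10]1(c1ccccn1)[N:5]=[N:7]2`

`c1ccc(-[c:10]2[n:3][n:9][cH:6][n:7][n:5]2)nc1.CO[C:2]#[CH:11]>>CO[C:2]1=[CH:11][C@H:6]2[N:9]=[N:3][C@:10]1(c1ccccn1)[N:5]=[N:7]2`

As drawn, from left to right, either reaction is a Diels-Alder reaction of an azine with an alkyne.

What stays the same in both the methyl member and the methoxy member: the azine and the bonds made to it. The azine is a tetrazine, a six-membered ring of four nitrogens and two carbons. Going round it: C10, N3, N9, C6, N7, N5, and back to C10. C10 carries a pyridine ring, attached through the carbon next to the pyridine nitrogen, and C6 carries a hydrogen. Each alkyne has its triple bond between C2 and C11, with a hydrogen on C11.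

C10-C2 forms and C6-C11 forms, so the alkyne spans the tetrazine from C10 across to C6. No bond breaks in the drawing. Inside the old ring, C10-N5, C10-N3, N7-C6 and N9-C6 each drop to a single bond, and N5-N7 and N3-N9 each rise to a double bond. C2-C11 is a double bond in the product.

The one change is the group on C2, an atom that gains a bond. The methyl member has a methyl group there, which makes its alkyne propyne. The methoxy member has a methoxy group there, bonded through oxygen, which makes its alkyne methoxyethyne.

Each product is bicyclic: bridgeheads C10 and C6 are linked by three two-atom bridges, N3-N9, N5-N7 and C2-C11. The pyridine ring stays on C10.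

Each structure is the one optimised at B3LYP-D3(BJ)/def2-SVP, whatever the level of its energy; gaps of 1.0 kcal/mol or less are left uncalled; for either member a barrier is the height above the separated molecules; every barrier below is an electronic energy in the gas phase.

The methyl member's barrier stands at 11.4 kcal/mol and the methoxy member's at 7.6 kcal/mol at B3LYP-D3(BJ)/def2-SVP; between the two lies a gap of 3.8 kcal/mol, the methoxy member being the lower.

At ωB97M-V/def2-TZVP the barrier is 16.3 kcal/mol for the methyl member and 14.5 kcal/mol for the methoxy member; the methoxy member's is the lower by 1.8 kcal/mol.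

From B3LYP-D3(BJ)/def2-SVP to ωB97M-V/def2-TZVP the methyl member's barrier moves by +4.9 kcal/mol and the methoxy member's by +6.9 kcal/mol; with its sign, as the methoxy member's barrier less the methyl member's, the gap reads -3.8 kcal/mol and then -1.8 kcal/mol: a move of 2.0 kcal/mol.

Among 150 counted pairs that 119 reactions of the class form, barriers move by 4.1 kcal/mol in the median, gaps by 0.5 kcal/mol, each taken without its sign; in eight of ten pairs the gap moves by 1.2 kcal/mol at most; where the gap is called at B3LYP-D3(BJ)/def2-SVP, in 74 pairs, the order holds at ωB97M-V/def2-TZVP in 60, turns in none and is too close to call in 14; this pair is one of those counted.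

As for a further pair of this class, the gap at B3LYP-D3(BJ)/def2-SVP stands for the gap at ωB97M-V/def2-TZVP, give or take 1.2 kcal/mol in eight cases of ten; against a gap's 0.5 kcal/mol, a barrier's own median move is 4.1 kcal/mol: twice as much or more; what is counted is what the change of level does to a pair's gap, not the error of either level.

For this pair the gap's move is 2.0 kcal/mol: beyond the 1.2 kcal/mol that covers eight cases of ten; and the order stands: the lower barrier is the methoxy member's at B3LYP-D3(BJ)/def2-SVP and at ωB97M-V/def2-TZVP.

How often such an estimate holds was counted on some computed cases of the class; for further cases it may hold less often.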